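In `[cH:10]1[c:1]([c:4](ccc1)[O:6]C)-[c:2]1[n:5](-[c:7]2cc(c(c[cH:8]2)Cl)Cl)c([nH][n:9]1)=S`, C1-C2 links a methoxy-bearing benzene ring to a triazole thione ring that carries a dichlorophenyl group on N5. The thione sulfur sits on the ring carbon bonded to N5, and the two chlorines occupy neighbouring carbons of the dichlorophenyl group. Next to the axis, C4 bears a methoxy group, C10 bears a hydrogen, N5 bears an aryl ring and N9 is bare. The step is the passage of two joined aromatic rings through a common plane. In the flat form C4 lines up with N9, and C10 with N5. The source of both geometries and energies is a neural network potential named OrbMol v2.

The forecaster reasoned from the drawing that the dichlorophenyl ring on N5 stood almost square to the triazole, pinched between the moving ring and the thione sulfur, while N9 offered only a lone pair. The benzene ring, in that view, could not lie flat at the start, for its hydrogen or methoxy edge pressed on the dichlorophenyl ring and O6 repelled the lone pair on N9. A strong twist was anticipated, with O6 probably tilted toward N9 and its methyl turned away in the ring plane, and some conjugation between the rings was thought to hold the twist short of full perpendicularity. In the flat passage, H10 was pictured against the N5 substituent, a moderate contact, as that ring presented only the face of its ipso carbon and the triazole splayed its outer bonds apart. The main penalty was placed on the other edge, where O6 met N9 lone pair against lone pair at short range, though this was judged far milder than a true steric clash. Regained conjugation and the opening of bond angles were taken to repay part of that cost. The forecaster therefore settled on a moderate barrier, well above that of an unhindered biaryl yet far from locked.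

The potential was fitted to ωB97M-V/def2-TZVPD. The twist about C1-C2 reads 0° at the saddle, against about 90° in the form it leaves and about 85° in the form it reaches, and for the twist at the start the guess came to 60°, about 30° too narrow. The dihedral angle C4-C1-C2-N5 is 180° at the saddle. C1-C2 stays at 1.48 Å throughout, and the angle C1-C2-N5 is 123° in the form it leaves, 126° in the transition state and 123° in the form it reaches. Where C4 passes N9, the nearest approach is O6···N9 at 2.59 Å, and on the edge where C10 faces N5, the closest contact at the saddle point is H10···C7 at 2.26 Å. The group joined through N5-C7 turns as well. The zero is the first minimum, with gas-phase electronic energy. The calculation gives a saddle point 6.9 kcal/mol above the start. The barrier belongs to a single starting conformer. The forecast of 7.0 kcal/mol for the barrier was 0.1 kcal/mol too high, and end minus start comes to 0.7 kcal/mol, and the two count as level. A second flat form, C4 beside N5, was left out.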